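The bonds to be made and broken are named by the atom labels of this reaction: `C[C@@H:7](/[N:8]=[CH:5]/O)[CH:2]=O>>C/[CH:7]=[N:8]\[C@H:5](O)[CH:2]=O`. A class here gathers steps in which the same bonds change; in this step a carbon-carbon bond forms, a carbon-carbon bond breaks, a carbon-nitrogen single bond becomes a double bond and a carbon-nitrogen double bond becomes a single bond; its fellow members are steps that start from one molecule, from two public data sets, recomputed here. In the steps of one class the same bonds change and the same ones share an atom; the members have at most 10 non-hydrogen atoms.

C5-C2 is the bond to be made and C7-C2 the bond to be broken, and C2 is common to both. In the reactant, an open chain, C2 is the carbon of a formyl group and is bonded to C7. C7 is a stereocentre and carries, besides C2, a methyl group, a hydrogen and N8. N8 bears no hydrogen; it is joined to C7 by a single bond and to C5 by a double bond. C5, at the other end of that double bond, carries a hydroxyl group and a hydrogen. C7 and C5 are the two neighbours of N8, so C2 exchanges one neighbour of the nitrogen for the other. At the saddle point C2, C7, N8 and C5 make up a ring of four atoms. C7-N8 rises to a double bond and C5-N8 drops to a single bond. The product has the new bond C5-C2 and the new double bond C7-N8: C5 is now the stereocentre, bearing the hydroxyl group, a hydrogen, N8 and the formyl group, while C7 bears the methyl group and a hydrogen.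

In this class one molecule passes through the saddle point; level, geometries and harmonic frequencies: B3LYP-D3(BJ)/def2-SVP; an ideal gas, 298.15 K, 1 atm; barriers count from the minimum at the reactant end of the path. From electronic to Gibbs free energy a barrier adds three changes: zero-point energy, thermal enthalpy, and entropy times minus the temperature. This step's barrier: 73.4 kcal/mol in electronic energy, 72.0 kcal/mol in free energy; the correction is -1.4 kcal/mol. Counted over 139 of the class's steps, the correction has a median of -2.2 kcal/mol; the middle four fifths reach from -4.0 kcal/mol to -0.6 kcal/mol; the step told here lies inside that range. To estimate a further step of this class, take 2.2 kcal/mol off its electronic barrier and expect to be within 1.8 kcal/mol, as for at least four in five counted steps. Here: 73.4 kcal/mol less 2.2 kcal/mol leaves 71.2 kcal/mol, against 72.0 kcal/mol computed: 0.8 kcal/mol apart, inside the margin.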